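`C[N+:5]([C-:7](c1ccccc1F)[CH:3]=[CH2:8])=[CH2:2]>>C[N:5]1[C:7](c2ccccc2F)=[CH:3][CH2:8][CH2:2]1`

`C[N+:5]([C-:7](C1CCCC1)[CH:3]=[CH2:8])=[CH2:2]>>C[N:5]1[C:7](C2CCCC2)=[CH:3][CH2:8][CH2:2]1`

Taken from left to right as drawn, each of the two reactions is a 1,5-electrocyclisation of a C-vinyl azomethine ylide.

Same in both reactions: the left-hand side is an open-chain ylide whose nitrogen N5 carries a methyl group, a methylene end at C2 and the carbon C7, and C7 in turn carries the vinyl unit C3 and C8. N5 has the formal plus charge, C7 the formal minus charge. The right-hand side is a neutral five-membered ring with one nitrogen in it. The one new bond is C2-C8, and it closes that ring. N5-C2 drops to a single bond, C3-C8 drops to a single bond, and C7-C3 rises to a double bond. No pair of atoms loses its bond altogether. The one group that changes is the group on C7: the 2-fluorophenyl member has a benzene ring there, with fluorine on the carbon next to the point of attachment, and the cyclopentyl member has a saturated carbon ring joined through one of its carbons. On both sides of each reaction the group sits directly on C7, an atom whose bonds change. From the new bond the group is further off: N5 links C7 to C2, and C3 links C7 to C8.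

The same structures, optimised at B3LYP-D3(BJ)/def2-SVP, are used for both kinds of energy, and the harmonic frequencies come from that level; one definition serves both members: right-hand side less left-hand side, taken between the reactant and the product, each at its lowest located minimum; lower means further towards the negative; at 1.0 kcal/mol or less apart, two reaction energies are too close to call; only the kind of energy changes; level and medium stay B3LYP-D3(BJ)/def2-SVP and the gas phase; each free energy is that of ideal gases at 1 atm and 298.15 K.

In electronic energy the 2-fluorophenyl member shows a reaction energy of -36.6 kcal/mol, the cyclopentyl member one of -40.9 kcal/mol, so that the cyclopentyl member lies 4.3 kcal/mol lower.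

In free energy, -34.1 kcal/mol is computed as the reaction energy of the 2-fluorophenyl member, -39.7 kcal/mol as that of the cyclopentyl member; the cyclopentyl member's reaction energy is the lower of the two, by 5.6 kcal/mol.

On paper, the cyclopentyl member's reaction forwards and the 2-fluorophenyl member's backwards add up to an exchange, whose energy is the cyclopentyl member's reaction energy less the 2-fluorophenyl member's.

Between electronic energy and free energy the shifts in reaction energy are +2.5 kcal/mol for the 2-fluorophenyl member, +1.2 kcal/mol for the cyclopentyl member; the difference between the two changes by 1.3 kcal/mol, from -4.3 kcal/mol to -5.6 kcal/mol.

Within the class (154 counted pairs from 112 reactions), a pair's difference changes by a median of 0.3 kcal/mol, against 2.7 kcal/mol for a reaction energy alone, both as sizes; in eight pairs out of ten the change is 0.8 kcal/mol or less; ranking is possible in electronic energy for 132 pairs: in free energy the ranking comes out the same in 125, opposite in none, too close to call in 7; this pair was itself counted for the class.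

If a pair is a new one of this class, the difference in electronic energy is kept as the estimate in free energy, with 0.8 kcal/mol either way covering eight cases out of ten; the ranking is kept in 125 of 132 ranked pairs; single reaction energies are shifted at least twice as much, 2.7 kcal/mol against 0.3 kcal/mol in the median; the 0.8 kcal/mol reflects how the differences scatter, not how accurate the harmonic treatment is.

The rule, applied to this pair, misses by 1.3 kcal/mol, outside the 0.8 kcal/mol allowed; and the cyclopentyl member keeps the lower reaction energy from electronic energy to free energy.

How often such an estimate holds was counted on some computed cases of the class; for further cases it may hold less often.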